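What happens, bond by bond, when this ketene meets this aldehyde, and how high is the climb?

Start with the drawing: `O=[C:9]=[CH:3]Br.C[Si](C)(C)CC[CH:5]=[O:6]>>C[Si](C)(C)CC[C@H:5]1[C@@H:3](Br)[C:9](=O)[O:6]1`. C3 carries the bromine and one hydrogen and is doubly bonded to C9. C9 also holds a doubly bonded oxygen of its own, and that oxygen stays in place. On the other partner, C5 carries one hydrogen and a two-carbon chain ending in the trimethylsilyl group, and C5 is doubly bonded to O6. Two bonds form, C3-C5 and C9-O6, while C3-C9 drops to a single bond and C5-O6 drops to a single bond. The product as drawn holds a four-membered ring. As drawn, from left to right, this step is a [2+2] cycloaddition of a ketene with a carbonyl compound to a beta-lactone.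

Before any calculation, what would one guess from these structures? The forecaster reasoned that C9 would be strongly electrophilic and that the bromine on C3 would make it more so. It reasoned that O6 would be the best nucleophilic site on the other partner, and that O6 should push onto C9 to begin with. The forecaster expected C9-O6 to change before C3-C5. The forecaster argued that separated charge would find no stabilisation, so the two bond formations should stay coupled in one stage. The forecaster thought charge separation would be costly, though the bromine should make the ketene a better electrophile. The forecaster expected C9-O6 to be well along at the saddle point while C3-C5 would still be long, and it judged that transition state central.

Now for the calculation. What follows is electronic energy at B3LYP-D3(BJ)/def2-SVP in the gas phase wherever nothing else is named, with each barrier counted from the complex of the two partners. The bond orders are of Wiberg's kind, in the IAO basis. Watch C3-C5 and C9-O6: 1% into the stretch of the path in which the bonds change, the electronic energy at B3LYP-D3(BJ)/def2-SVP in the gas phase stands at 12.0 kcal/mol above the complex of the two partners; C3-C5 is 2.66 Å long (bond order 0.03), C9-O6 is 2.24 Å long (0.09).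

How many stages does the path have? The blind forecast that the path would run in one stage holds: the path runs in one stage.

Where does the transition state lie? The transition state lies at 28% of the stretch of the path in which the bonds change. Now C3-C5 and C9-O6 once more: 28% into the stretch of the path in which the bonds change, the electronic energy at B3LYP-D3(BJ)/def2-SVP in the gas phase stands at 22.3 kcal/mol above the complex of the two partners; C3-C5 is 2.33 Å long (bond order 0.27), C9-O6 is 1.76 Å long (0.45).

How far have the bond changes come there? The blind forecast that the transition state would be central does not hold: judged by how far the bond changes have come at the transition state, 35% on average (under 40% early, over 60% late), the transition state is early; the per cent of the stretch says where it lies on the way, which is another measure.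

And what of the sequence of C9-O6 and C3-C5? The blind forecast that C9-O6 would change before C3-C5 along the path has the numbers leaning in its favour: they put C9-O6 ahead, though not by enough on every measure for a firm call.

How high is the climb, then? The calculation gives a barrier of 24.0 kcal/mol in electronic energy above the complex of the two partners at ωB97M-V/def2-TZVP//B3LYP-D3(BJ)/def2-SVP in the gas phase. For the path itself, the figure is a barrier of 22.3 kcal/mol in electronic energy above the complex of the two partners at B3LYP-D3(BJ)/def2-SVP in the gas phase. The blind forecast of 27.0 kcal/mol for the barrier in electronic energy above the complex of the two partners at B3LYP-D3(BJ)/def2-SVP in the gas phase came out 4.7 kcal/mol too high.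

The point at 28% of the stretch of the path in which the bonds change is not the path's end: its energy stands 50.5 kcal/mol above the minimum at the product end of the path. The step comes with a -28.2 kcal/mol reaction energy in electronic energy between the minima at the two ends of the path at B3LYP-D3(BJ)/def2-SVP in the gas phase.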